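How high is the barrier of this step, when one saddle point seems to carry so many numbers?

Start with the drawing and the groups on the reacting atoms: `C[C:3]([CH:8]=[CH2:5])=[CH2:1].CC/[CH:4]=[N:6]/C>>CC[C@@H:4]1[CH2:1][C:3](C)=[CH:8][CH2:5][N:6]1C`. In `[CH2:5]=[CH:8][C:3](=[CH2:1])C` a methyl group sits on C3, beside the methylene end C1, and the other methylene end, C5, is bonded to C8. In `CC/[CH:4]=[N:6]/C` an ethyl group sits on C4 and a methyl group sits on N6, the two atoms of the double bond. As drawn, from left to right, this step is a hetero-Diels-Alder reaction of a diene with a heterodienophile. Two bonds form, C1-C4 and C5-N6. C3-C8 rises to a double bond, and C4-N6 drops to a single bond. C1-C3 drops to a single bond, and so does C8-C5. The product `CC[C@@H]1CC(C)=CCN1C` holds a ring of six atoms.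

From these structures the forecaster reasoned that a neutral imine would be a sluggish partner without an acid or an electron-poor group on it. It thought the alkyl groups on both ends of the imine would add cost. It expected a barrier noticeably above that of the all-carbon reaction of the same diene with a plain alkene. The forecaster reasoned that trading two pi bonds for two new sigma bonds in a ring should be strongly downhill. It expected a net gain close to that of an ordinary alkene partner, reduced a little by the substituents.

Before any value, one convention: energies are given in electronic energy at ωB97M-V/def2-TZVP//B3LYP-D3(BJ)/def2-SVP in the gas phase and a barrier is counted from the separated molecules, unless something else is named. The calculation finds a barrier of 25.5 kcal/mol above the separated molecules, in electronic energy at ωB97M-V/def2-TZVP//B3LYP-D3(BJ)/def2-SVP in the gas phase. The blind forecast of 29.0 kcal/mol for the barrier in electronic energy above the separated molecules at ωB97M-V/def2-TZVP//B3LYP-D3(BJ)/def2-SVP in the gas phase turned out 3.5 kcal/mol too high.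

Now walk through the kinds of energy for that same saddle point. Zero-point energy comes in with a barrier of 27.4 kcal/mol above the separated molecules, in electronic energy with zero-point energy at ωB97M-V/def2-TZVP//B3LYP-D3(BJ)/def2-SVP in the gas phase. Enthalpy brings a barrier of 26.6 kcal/mol above the separated molecules, in enthalpy at ωB97M-V/def2-TZVP//B3LYP-D3(BJ)/def2-SVP in the gas phase. Free energy gives a barrier of 40.2 kcal/mol above the separated molecules, in free energy (harmonic, 1 atm) at ωB97M-V/def2-TZVP//B3LYP-D3(BJ)/def2-SVP in the gas phase. The low modes get their own treatment in a barrier of 40.8 kcal/mol above the separated molecules, in free energy (low modes after Grimme, 1 atm) at ωB97M-V/def2-TZVP//B3LYP-D3(BJ)/def2-SVP in the gas phase.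

The standard state of a free energy names the pressure or concentration at which each molecule is counted, and for dissolved molecules the usual choice is a fixed concentration. On that molar footing the saddle point stands at a barrier of 38.3 kcal/mol above the separated molecules, in free energy (harmonic, 1 M) at ωB97M-V/def2-TZVP//B3LYP-D3(BJ)/def2-SVP in the gas phase. The low-mode treatment on the same footing gives a barrier of 38.9 kcal/mol above the separated molecules, in free energy (low modes after Grimme, 1 M) at ωB97M-V/def2-TZVP//B3LYP-D3(BJ)/def2-SVP in the gas phase.

Then there is the starting point of the count. A second zero brings a barrier of 26.0 kcal/mol above the complex of the two partners, in electronic energy at ωB97M-V/def2-TZVP//B3LYP-D3(BJ)/def2-SVP in the gas phase. The same zero in free energy gives a barrier of 31.7 kcal/mol above the complex of the two partners, in free energy (harmonic, 1 M) at ωB97M-V/def2-TZVP//B3LYP-D3(BJ)/def2-SVP in the gas phase.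

Last, consider where the step leads. The step has a -32.4 kcal/mol reaction energy between the separate, relaxed molecules of the two sides, in electronic energy at ωB97M-V/def2-TZVP//B3LYP-D3(BJ)/def2-SVP in the gas phase. The blind forecast of -32.0 kcal/mol for the reaction energy in electronic energy between the separate, relaxed molecules of the two sides at ωB97M-V/def2-TZVP//B3LYP-D3(BJ)/def2-SVP in the gas phase turned out 0.4 kcal/mol too high, which counts as a hit. The path shows a -27.1 kcal/mol reaction energy between the minima at the two ends of the path, in electronic energy at ωB97M-V/def2-TZVP//B3LYP-D3(BJ)/def2-SVP in the gas phase. The optimisation gives a -26.7 kcal/mol reaction energy between the minima at the two ends of the path, in electronic energy at B3LYP-D3(BJ)/def2-SVP in the gas phase.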